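As drawn in `CCO[C:9](/[CH:3]=[CH:1]\[CH:4]=[CH:2]\C)=[C:8]=O>>CCO[C:9]1=[CH:3][CH:1]=[CH:4][C@H:2](C)[C:8]1=O`, an ethoxy group sits on C9, directly next to the ketene carbon C8, which carries the carbonyl oxygen; a methyl group and one hydrogen sit on C2, the other end of the carbon chain. C3, C1 and C4, the atoms between C9 and C2, each bear one hydrogen. The reactant is an open-chain ketene: C8 is double-bonded to C9, and the chain from C9 continues as a diene, with double bonds at C3-C1 and C4-C2 on either side of the single bond C1-C4. The reaction joins the two ends of this chain: C8-C2 forms, a new single bond between the ketene carbon and the methyl-bearing carbon, and no bond breaks. The double bonds move along the chain in the same step: C8-C9, C3-C1 and C4-C2 each drop to a single bond, and C9-C3 and C1-C4 each rise to a double bond. The product is a cyclohexadienone, with a new ring of six carbon atoms. In it C8 is a ketone carbon, and C2 is a saturated carbon that bears the methyl group and a hydrogen.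

33 reactions that we have computed ourselves make up a card (the numbers of one class's reactions, counted together) of this reaction's class: each is, as drawn, a six-electron ring closure of a dienylketene to a cyclohexa-2,4-dienone; these reactions all start from a dienylketene with an (E) methyl group on the diene's end carbon and a group on the ketene's outer carbon. Energies are electronic energies at ωB97M-V/def2-TZVP//B3LYP-D3(BJ)/def2-SVP in the gas phase; a barrier counts from the minimum at the reactant end of the path. With 8.9 kcal/mol as their median, eight of ten of the card's barriers fall between 4.7 kcal/mol and 10.9 kcal/mol. The card's test on itself: each member is left out in turn and given the median of the others; the mean absolute error is 1.6 kcal/mol, and 67% of the estimates lie within two kcal/mol. Left out in its turn, this reaction is given 9.0 kcal/mol. This reaction's barrier from the calculation itself is 4.5 kcal/mol. Held against the range that eight in ten of the card's barriers fill, this barrier lies under its lower end. The estimate came out 4.5 kcal/mol too high, a miss larger than the card's mean error of 1.6 kcal/mol. At the saddle point, in eight of ten of the card's reactions C8-C2 measures between 2.16 Å and 2.32 Å; the card's estimate is 2.23 Å, the calculated length 2.33 Å.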